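`c1cc2cc3c(nc4c(c3O)c(O)[c:7]c(OC[CH:6]=[CH2:1])c4)cc2cc1`

Two bonds need attention here, C6-C7 and C1-C6, and the drawn reaction names them: `c1cc2cc3c(nc4c(c3O)c(O)[c:7]c(OC[CH:6]=[CH2:1])c4)cc2cc1>>c1c2c(c(c3c(cc4ccccc4c3)n2)O)c(O)[c:7]2[C@H:6](COc21)[CH2:1]`. C6-C7 forms, and no bond breaks as drawn. C1-C6 is a double bond in the reactant and becomes single in the product. The drawing shows a five-membered ring closure by an aryl radical onto an allyl group.

Which groups sit next to the reacting atoms? C7 is a ring carbon with no hydrogen, and it carries the unpaired electron as drawn. One of its ring neighbours bears the allyl oxygen, and the other bears a hydroxyl group. C6 is the inner carbon of the allyl group and C1 its terminal methylene carbon. In the product, C6 is a stereocentre and C1 is a methylene radical centre attached to it.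

What has to be known about the geometry? How near do C6 and C7 come at the saddle point, and how much has C1-C6 stretched there? The reactant has C1-C6 of length 1.32 Å in the path's first minimum. The saddle point shows a C6-C7 distance of 2.36 Å at the saddle point and a C1-C6 distance of 1.34 Å at the transition state. The product has C6-C7 measuring 1.52 Å at the product end and a C1-C6 distance of 1.48 Å at the path's product end.

These lengths leave the energy open. How high is the barrier, and where does the step come out? For both questions, note that barriers count from the reactant-side minimum, in gas-phase free energy (298 K and 1 atm, low modes after Grimme). The neural network potential OrbMol v2 provided energies and structures. The computation returns a 2.3 kcal/mol barrier for this closure. The step comes out with a -35.9 kcal/mol reaction energy, from the first minimum to the last. The path began from a single starting conformer. The potential aims to copy ωB97M-V with def2-TZVPD.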